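Notes to self on the methyl-plus-hydrogen shift in `CC(=O)CCC(C)(O)O`. What the forecaster could see: the two drawn structures, the list of bonds that change, and what was being asked. What it could not see: any number from the calculation, so no geometry, no energy, no bond order.

The structures themselves, labelled: `C[C:4](CC[C:9](O)([OH:7])[CH3:8])=[O:5]>>C[C:4](CC[C:9](O)=[O:7])([OH:5])[CH3:8]`. In the reactant C9 carries two hydroxyl groups, the methyl carbon C8 and the chain, and C4 is the ketone carbon with O5 on it. In the product, `C[C:4]([CH3:8])([OH:5])CC[C:9](=[O:7])O`, C8 sits on C4, the former H7 sits on O5, and C9 is the carbon of a carboxylic acid group. Two bonds form: C8-C4 forms and O5-H7 forms. Two bonds break: C9-C8 breaks and O7-H7 breaks. Alongside, C9-O7 rises to a double bond and C4-O5 drops to a single bond. The reacting atoms C4, O5, H7, O7, C9 and C8 make a ring of six at the transition state.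

Now the forecast. The forecaster reasoned that the whole difficulty would lie in the methyl transfer. It reasoned that a hydrogen can bridge two heavy atoms comfortably, whereas a methyl carbon would have to bind both C9 and C4 with a single lobe in a five-coordinate arrangement. The forecaster judged that arrangement to be strongly disfavoured, and it expected a very large barrier. The forecaster thought that the hydrogen shift would be the easy part. For the geometry, it expected C9-C8 to be clearly stretched at the transition state. It expected O7-H7 to be stretched too, with H7 close to shared between the two oxygens. The forecaster reasoned that the methyl bond would be about half broken and the hydrogen about half transferred, so it expected a central transition state.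

Then the calculation, geometry first. The saddle point shows lengths of 2.32 Å for C8-C4 and 1.13 Å for O5-H7 and 2.15 Å for C9-C8 and 1.29 Å for O7-H7 at the transition state. To read these as bonding I need a scheme: bond orders are Wiberg bond orders in the IAO basis and charges are IAO charges, at B3LYP-D3(BJ)/def2-SVP on the data set's geometries. For the two breaking bonds, the bond order of C9-C8 at the transition state, 0.42, is larger than that of O7-H7, 0.36. For the two forming bonds, the bond order of O5-H7 at the transition state, 0.50, is larger than that of C8-C4, 0.34. The two carbon-oxygen bonds of the ring come with a bond order of 1.36 for C9-O7 at the transition state and a bond order of 1.39 for C4-O5. On how far each of the methyl's bonds has come: C9-C8 has made 57% of its change in bond order, and C8-C4 has made 34% of its change in bond order. On the hydrogen: at the transition state, O7-H7 and O5-H7 are about equally far along. Hydrogen against incoming methyl: O7-H7 is further along than C8-C4 at the transition state. Over the whole ring, on average the four forming and breaking bonds stand at 52% of their change in bond order at the transition state. The charges on the migrating carbon and its two partners are -0.59 e on C8, 0.49 e on C9 and 0.36 e on C4.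

The next question is how high the saddle point stands. Convention for my later self: what follows is electronic energy at B3LYP-D3/TZVP in the gas phase wherever nothing else is named, with each barrier counted from the reactant as the data set optimised it on its own. Bond orders and charges are ours, at B3LYP-D3(BJ)/def2-SVP on the geometries of the RGD1 data set; the energies are that set's own, at B3LYP-D3/TZVP; the set assigned the saddle point to this reaction with a trained classifier, and it reports no path followed from it at a DFT level. The calculation gives a 62.6 kcal/mol barrier in electronic energy at B3LYP-D3/TZVP in the gas phase (above the reactant as the data set optimised it on its own). Between the two sides it gives a -9.2 kcal/mol reaction energy in electronic energy at B3LYP-D3/TZVP in the gas phase (between the molecules of the two sides, each as the data set optimised it on its own). For the way back it gives a reverse barrier in electronic energy at B3LYP-D3/TZVP in the gas phase (above the product as the data set optimised it on its own) that comes to 71.8 kcal/mol.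

Verdicts, item by item. On the barrier: the blind forecast of 68.0 kcal/mol for the barrier in electronic energy at B3LYP-D3/TZVP in the gas phase (above the reactant as the data set optimised it on its own) came out 5.4 kcal/mol too high. On the breaking carbon-carbon bond: the blind forecast of 2.15 Å for C9-C8 at the transition state came out exactly right, which counts as a hit. On the breaking oxygen-hydrogen bond: the forecast of 1.20 Å for O7-H7 came out 0.09 Å too short, which counts as a hit. On where the transition state sits: the blind forecast that the transition state would be central holds: the transition state is central.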